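Question: what does exchanging the cyclopropyl group of `C[C@@H]([c:8]1[n:7][s:9][c:4](=O)[o:6]1)C1CC1` for the methoxycarbonyl group of `COC(=O)[C@@H](C)c1nsc(=O)o1` do to the barrier of the step that splits carbon dioxide out of the ring?

Both molecules carry the same five-membered ring of C8, N7, S9, C4 and O6, with a carbonyl oxygen on C4. C8 is bonded to a saturated stereocentre that bears a methyl group and the varied group. The varied group therefore sits on the atom next to C8, and neither group stands on an atom that gains or loses a bond. The cyclopropyl group is joined through a ring carbon, the methoxycarbonyl group through its carbonyl carbon. The whole step for the cyclopropyl member is `C[C@H](C1CC1)[c:8]1[n:7][s:9][c:4](=O)[o:6]1>>C[C@H](C1CC1)[C:8]#[N+:7][S-:9].O=[C:4]=[O:6]`. C8-O6 breaks and S9-C4 breaks, while C4-O6 rises to a double bond and C8-N7 rises to a triple bond.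

The forecaster reasoned that the carbon end of the emerging fragment would be electron-poor. It reasoned that a group feeding density toward C8 should help the step, and that a group pulling density away should hinder it. The cyclopropyl group was thought to be a donor through its bent ring bonds, while the ester group was expected to withdraw density inductively. The forecaster expected the saturated carbon to damp both effects. The forecaster concluded that the cyclopropyl member would have the lower barrier, by a gap that would be real but damped.

Unless something else is named, an energy here is an electronic energy at ωB97M-V/def2-TZVP on geometries from B3LYP-D3(BJ)/def2-SVP in the gas phase, and a barrier is counted from the reactant at its lowest located minimum. As to the order of the two members, the blind forecast that the cyclopropyl member would have the lower barrier holds: the barrier in electronic energy above the reactant at its lowest located minimum at ωB97M-V/def2-TZVP//B3LYP-D3(BJ)/def2-SVP in the gas phase for the methoxycarbonyl member, 41.5 kcal/mol, is higher than that for the cyclopropyl member, 39.0 kcal/mol. The blind forecast of 1.5 kcal/mol for the gap by which the cyclopropyl member would lie below the other, both barriers taken in electronic energy above the reactant at its lowest located minimum at ωB97M-V/def2-TZVP//B3LYP-D3(BJ)/def2-SVP in the gas phase, came out 1.0 kcal/mol too small, which counts as a hit. Counted member against member, the barrier in electronic energy above the reactant at its lowest located minimum at ωB97M-V/def2-TZVP//B3LYP-D3(BJ)/def2-SVP in the gas phase of the methoxycarbonyl member lies 2.5 kcal/mol above that of the cyclopropyl member.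

Now the transition states. By bond order is meant the Wiberg bond order in the IAO basis, by charge the IAO charge, at B3LYP-D3(BJ)/def2-SVP. The varied group stands one carbon from C8. The bond at C8 to ask about is C8-O6, and then S9-C4. At the transition state of the cyclopropyl member, C8-O6 is further along than S9-C4; at the transition state of the methoxycarbonyl member, S9-C4 is less advanced than C8-O6. Along the path, the transition state is late in both members. Set side by side, the two members are about the same in the C8-O6 distance, the S9-C4 distance, the charge on C8, the charge on S9, the charge on C4 and the charge on O6, all at the transition state.

For the products of the step, the reaction energy in electronic energy between the separate, relaxed molecules of the two sides at ωB97M-V/def2-TZVP//B3LYP-D3(BJ)/def2-SVP in the gas phase for the cyclopropyl member, 22.0 kcal/mol, is lower than that for the methoxycarbonyl member, 23.6 kcal/mol. Finally, the barrier in electronic energy above the reactant at its lowest located minimum at B3LYP-D3(BJ)/def2-SVP in the gas phase for the cyclopropyl member, 32.5 kcal/mol, is lower than that for the methoxycarbonyl member, 35.0 kcal/mol.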